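The forecaster pictured a trade on seeing the two structures: a carbon-oxygen double bond and a nitrogen-oxygen single bond would go, and two new single bonds would come in their place.

What exactly is drawn? Partner A is `CC[C:2](=[O:4])O`, which bears C2 and O4, and partner B is `C=[N:9][O:3]C`, which bears O3 and N9. C2 is the carbonyl carbon of the acid and carries the ethyl group and the hydroxyl group, with O4 as its carbonyl oxygen. O3 links the methyl group to N9, and N9 is doubly bonded to a methylene end. In the step, C2-O3 forms, O4-N9 forms, O3-N9 breaks and C2-O4 drops to a single bond. The reacting atoms form a ring of four atoms at the transition state. In the product, C2 bears the hydroxyl, ethyl and methoxy groups and O4, now bonded to N9.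

What should such a step cost? The forecaster reasoned that giving up the carbonyl double bond for ordinary single bonds would leave the product well above the reactants. It argued that a ring of four atoms would have poor orbital alignment. The forecaster concluded that the barrier should lie in the range of an uncatalysed metathesis.

What should the transition state look like? The forecaster judged the cleavage of the nitrogen-oxygen bond to be the hardest event. It reasoned that an uphill step should have a transition state resembling the product. The forecaster expected O3-N9 to be stretched by then and O4-N9 to be still fairly long. It concluded that the transition state would lie late along the path.

How does the path run? The path runs in one stage.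

How high is the climb? Barriers are counted from the complex of the two partners; unless something else is named they are given in electronic energy, in the gas phase, at ωB97M-V/def2-TZVP//B3LYP-D3(BJ)/def2-SVP. With the saddle point and the minima on both sides kept as optimised at B3LYP-D3(BJ)/def2-SVP, the barrier in electronic energy above the complex of the two partners in the gas phase comes to 69.9 kcal/mol at B3LYP-D3(BJ)/def2-SVP, 79.5 kcal/mol at M06-2X/def2-TZVP and 75.5 kcal/mol at ωB97M-V/def2-TZVP. The blind forecast of 48.0 kcal/mol for the barrier in electronic energy above the complex of the two partners at ωB97M-V/def2-TZVP//B3LYP-D3(BJ)/def2-SVP in the gas phase lies 27.5 kcal/mol under the calculated value.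

Which partner pays for reaching that geometry? The electronic distortion energy of partner A at B3LYP-D3(BJ)/def2-SVP in the gas phase, 23.4 kcal/mol, is smaller than that of partner B, 49.2 kcal/mol. Against these costs stands an electronic interaction energy of -9.1 kcal/mol between the two distorted partners at the transition state at B3LYP-D3(BJ)/def2-SVP in the gas phase.

Do the frontier orbitals pick out a direction for the electrons? Partner A has the HOMO of partner A at -7.5 eV at B3LYP-D3(BJ)/def2-SVP and the LUMO of partner A at 0.1 eV at B3LYP-D3(BJ)/def2-SVP. Partner B has the HOMO of partner B at -7.0 eV at B3LYP-D3(BJ)/def2-SVP and the LUMO of partner B at -0.3 eV at B3LYP-D3(BJ)/def2-SVP. The gap from the HOMO of partner A to the LUMO of partner B at B3LYP-D3(BJ)/def2-SVP, 7.2 eV, and the gap from the HOMO of partner B to the LUMO of partner A at B3LYP-D3(BJ)/def2-SVP, 7.1 eV, are about the same.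

Does charge move across the ring? By bond order is meant the Wiberg bond order in the IAO basis, by charge the IAO charge, at B3LYP-D3(BJ)/def2-SVP. Between the two molecules, partner B has given up 0.10 e of charge at the transition state, and partner A has taken up 0.10 e of charge at the transition state. The calculation has -0.11 e on N9 at the reactant end of the path, then -0.04 e on N9 at the transition state. At the other end of the breaking bond stand -0.28 e on O3 at the reactant end of the path, then -0.32 e on O3 at the transition state.

How long are the bonds of the ring at the saddle point? The saddle point has C2-O3 at 1.64 Å, and the finished bond has C2-O3 at 1.39 Å at the product end of the path. For the other new bond, the finished molecule has O4-N9 at 1.36 Å, and the saddle point has O4-N9 at 2.11 Å at the transition state. The forecast of 1.95 Å for O4-N9 is 0.16 Å shorter than the calculated value. The breaking bond starts from O3-N9 at 1.39 Å at the reactant end of the path and stands then at O3-N9 at 1.95 Å at the transition state. The forecast of 1.85 Å for O3-N9 is 0.10 Å shorter than the calculated value and counts as a hit.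

How far has each bond come? The two forming bonds carry C2-O3 with a bond order of 0.59 and O4-N9 with a bond order of 0.35. The two bonds present from the start carry O3-N9 with a bond order of 0.47 and C2-O4 with a bond order of 1.29. C2-O3 has covered 60% of the way to its product bond order, and O4-N9 has covered 33% of the way to its product bond order. O3-N9 has covered 55% of the way to its product bond order. At the transition state, O3-N9 is further along than O4-N9. The three forming and breaking bonds have made 49% of their change in bond order on average at the transition state. The blind forecast that the transition state would be late does not hold: this is a central transition state.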